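The fluoro member: `O=[C:4]=[CH:6]F.COC(=O)OC[CH:9]=[O:2]>>COC(=O)OC[C@@H:9]1[C@H:6](F)[C:4](=O)[O:2]1`

The bromo member: `O=[C:4]=[CH:6]Br.COC(=O)OC[CH:9]=[O:2]>>COC(=O)OC[C@@H:9]1[C@H:6](Br)[C:4](=O)[O:2]1`

Taken from left to right as drawn, each of the two reactions is a [2+2] cycloaddition of a ketene with a carbonyl compound to a beta-lactone.

The fluoro member and the bromo member share one aldehyde, with C9 as its carbonyl carbon, O2 as its carbonyl oxygen and a methyl carbonate on the neighbouring methylene. On each left-hand side this aldehyde stands beside a ketene, where C4 is the central carbon and C6 the end carbon. Each right-hand side is one molecule, a beta-lactone, and its ring has four atoms, one of them oxygen. That ring runs O2, C4, C6, C9. The right-hand side has two bonds that the left-hand side lacks: C6-C9 forms between the ketene's end carbon and the aldehyde carbon, and C4-O2 forms between the ketene's central carbon and the aldehyde oxygen. As drawn, no atoms part company. C6-C4 drops to a single bond, and C9-O2 drops to a single bond. One group changes: the fluoro member carries fluorine on C6, the bromo member bromine. On the left-hand side the halogen sits directly on an atom whose bonds change, the ketene's end carbon. On the right-hand side it is still on C6, now a ring carbon bonded to C4 and C9.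

Structures are not part of the comparison: reactants and products are those optimised at B3LYP-D3(BJ)/def2-SVP for both levels; lower means further towards the negative; at 1.0 kcal/mol or less apart, two reaction energies are too close to call; the reaction energies compared are electronic ones, for the gas phase; either member's reaction energy is a difference between the separate, relaxed molecules of the two sides: right-hand side less left-hand side.

For the reaction energy at B3LYP/def2-SVP the calculation returns -41.1 kcal/mol for the fluoro member and -31.1 kcal/mol for the bromo member; the difference comes to 10.0 kcal/mol, and the lower value belongs to the fluoro member.

The fluoro member's reaction energy at B3LYP-D3(BJ)/def2-SVP amounts to -44.8 kcal/mol, the bromo member's to -36.2 kcal/mol; the fluoro member's reaction energy is the lower of the two, by 8.6 kcal/mol.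

Subtracting the fluoro member's reaction energy from the bromo member's gives the energy of a formal exchange: the bromo member's reaction forwards, the fluoro member's backwards.

Between B3LYP/def2-SVP and B3LYP-D3(BJ)/def2-SVP the shifts in reaction energy are -3.7 kcal/mol for the fluoro member, -5.1 kcal/mol for the bromo member; with its sign, the difference is +10.0 kcal/mol before and +8.6 kcal/mol after the change, 1.4 kcal/mol apart.

Within the class (461 counted pairs from 357 reactions), a reaction energy shifts by 5.4 kcal/mol in the median, a difference by 0.9 kcal/mol (sizes only); eight in ten differences change by 1.5 kcal/mol at most; a lower member can be named at B3LYP/def2-SVP in 396 pairs: at B3LYP-D3(BJ)/def2-SVP the same member is lower in 379, the other in none, and the call is too close in 17; the pairs counted for the class include this pair.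

In the case of one more pair from this class, estimate the difference at B3LYP-D3(BJ)/def2-SVP by the one at B3LYP/def2-SVP; eight times out of ten the two lie within 1.5 kcal/mol; in 379 of the 396 ranked pairs the lower member stays the same; single reaction energies are shifted at least twice as much, 5.4 kcal/mol against 0.9 kcal/mol in the median; whether either level is right in itself, these counts do not say.

Carried over unchanged, this pair's difference would be off by 1.4 kcal/mol, within the 1.5 kcal/mol allowed; the ranking is the same both times: the fluoro member lies lower at B3LYP/def2-SVP and at B3LYP-D3(BJ)/def2-SVP.

How often such an estimate holds was counted on some computed cases of the class; for further cases it may hold less often.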